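I start with the drawing: `C/[CH:4]=[CH:8]/[CH:9]=[CH:10]\[C:2](C(=O)C(F)(F)F)=[C:3]=[O:7]>>C[C@H:4]1[CH:8]=[CH:9][CH:10]=[C:2](C(=O)C(F)(F)F)[C:3]1=[O:7]`. I read the chain from its methyl end. C4 carries the methyl group and a double bond to C8. C8 is joined to C9, and C9 has a double bond to C10. C10 is joined to C2. C2 bears the trifluoroacetyl group and a double bond to C3. C3 holds O7 as the ketene oxygen. Now I look at the right side. C3-C4 forms. The product ring has six atoms as drawn. C2-C10 rises to a double bond, and so does C9-C8. C3-C2 drops to a single bond. C8-C4 and C10-C9 drop to single bonds as well.

The step drawn here, read from left to right, is a six-electron ring closure of a dienylketene to a cyclohexa-2,4-dienone.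

So one saddle point separates these two structures. How high is it? Which kind of energy do I quote? Where do I start counting?

I need a convention before any number: energies are given in electronic energy at ωB97M-V/def2-TZVP//B3LYP-D3(BJ)/def2-SVP in the gas phase, unless something else is named, and a barrier is counted from the reactant at its lowest located minimum. I begin with the bare electronic energy, and the calculation gives a barrier of 12.7 kcal/mol in electronic energy above the reactant at its lowest located minimum at ωB97M-V/def2-TZVP//B3LYP-D3(BJ)/def2-SVP in the gas phase.

Next I add zero-point energy. That yields a barrier of 12.7 kcal/mol in electronic energy with zero-point energy above the reactant at its lowest located minimum at ωB97M-V/def2-TZVP//B3LYP-D3(BJ)/def2-SVP in the gas phase. Going from electronic energy to electronic energy with zero-point energy at B3LYP-D3(BJ)/def2-SVP in the gas phase moves the barrier, counted from the reactant at its lowest located minimum, by 0.0 kcal/mol, which counts as about the same.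

Enthalpy is my next stop. Here I find a barrier of 11.7 kcal/mol in enthalpy above the reactant at its lowest located minimum at ωB97M-V/def2-TZVP//B3LYP-D3(BJ)/def2-SVP in the gas phase. Going from electronic energy to enthalpy at B3LYP-D3(BJ)/def2-SVP in the gas phase moves the barrier, counted from the reactant at its lowest located minimum, by 1.0 kcal/mol, which counts as about the same.

Now the free energy. The free energy of activation is the difference in Gibbs energy between the saddle point and the starting minimum, and it is the quantity that enters the rate constant. I write down a barrier of 15.5 kcal/mol in free energy (harmonic, 1 atm) above the reactant at its lowest located minimum at ωB97M-V/def2-TZVP//B3LYP-D3(BJ)/def2-SVP in the gas phase. Going from electronic energy to free energy (harmonic, 1 atm) at B3LYP-D3(BJ)/def2-SVP in the gas phase raises the barrier, counted from the reactant at its lowest located minimum, by 2.8 kcal/mol.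

I turn to the treatment of the low modes. This one comes out as a barrier of 14.3 kcal/mol in free energy (low modes after Grimme, 1 atm) above the reactant at its lowest located minimum at ωB97M-V/def2-TZVP//B3LYP-D3(BJ)/def2-SVP in the gas phase. Going from electronic energy to free energy (low modes after Grimme, 1 atm) at B3LYP-D3(BJ)/def2-SVP in the gas phase raises the barrier, counted from the reactant at its lowest located minimum, by 1.6 kcal/mol.

The standard state is the last thing I change. I note a barrier of 15.5 kcal/mol in free energy (harmonic, 1 M) above the reactant at its lowest located minimum at ωB97M-V/def2-TZVP//B3LYP-D3(BJ)/def2-SVP in the gas phase. Beside it I place a barrier of 14.3 kcal/mol in free energy (low modes after Grimme, 1 M) above the reactant at its lowest located minimum at ωB97M-V/def2-TZVP//B3LYP-D3(BJ)/def2-SVP in the gas phase.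

That settles the kinds of energy, and I move on to the zero. Everything so far starts from the reactant at its lowest located minimum. The path has a starting point of its own, the minimum at its reactant end. From that minimum I read a barrier of 11.1 kcal/mol in electronic energy above the minimum at the reactant end of the path at ωB97M-V/def2-TZVP//B3LYP-D3(BJ)/def2-SVP in the gas phase.

Where does the step lead? It has a reaction energy of -21.2 kcal/mol in electronic energy between the minima at the two ends of the path at ωB97M-V/def2-TZVP//B3LYP-D3(BJ)/def2-SVP in the gas phase. The calculation also has a reaction energy of -21.0 kcal/mol in electronic energy between the minima at the two ends of the path at B3LYP-D3(BJ)/def2-SVP in the gas phase.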